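The question is which number deserves the name barrier for the step drawn below, given that one saddle point can be quoted in several ways.

As drawn, the step is `O=[N+]([O-])/[CH:7]=[CH:6]/[CH:1]=[CH2:5].CCC(=O)[C:2](C)=[CH2:3]>>CCC(=O)[C@@:2]1(C)[C@@H:7]([N+](=O)[O-])[CH:6]=[CH:1][CH2:5][CH2:3]1`. The nitro group sits on C7, at one end of the four-carbon chain C7, C6, C1, C5, and C5 at the other end is a methylene carbon. In the other molecule, C2 bears a methyl group and a propanoyl group, and C3 beside it is a methylene end. Two bonds form, C5-C3 and C7-C2, and a six-membered ring closes. C1-C6 rises to a double bond. C5-C1, C6-C7 and C3-C2 each drop to a single bond. The step drawn here, read from left to right, is a Diels-Alder reaction. The calculated transition state is endo, with the propanoyl carbonyl group s-cis to the C3-C2 double bond, and its reacting atoms form a ring of six atoms.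

How high does this saddle point lie, and does its height stay one number when the kind of energy or the zero is changed? Unless something else is named, an energy here is an electronic energy at ωB97M-V/def2-TZVP on geometries from B3LYP-D3(BJ)/def2-SVP in the gas phase and a barrier is counted from the separated molecules. For the saddle point, the calculation gives a 14.8 kcal/mol barrier above the separated molecules, in electronic energy at ωB97M-V/def2-TZVP//B3LYP-D3(BJ)/def2-SVP in the gas phase.

The kinds of energy now come one at a time. Going one kind further gives a 16.9 kcal/mol barrier above the separated molecules, in electronic energy with zero-point energy at ωB97M-V/def2-TZVP//B3LYP-D3(BJ)/def2-SVP in the gas phase. Then comes a 15.9 kcal/mol barrier above the separated molecules, in enthalpy at ωB97M-V/def2-TZVP//B3LYP-D3(BJ)/def2-SVP in the gas phase.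

The free energy of activation is the difference in free energy between the transition state and the starting point of the count, at a given temperature and standard state. Here the calculation arrives at a 31.4 kcal/mol barrier above the separated molecules, in free energy (harmonic, 1 atm) at ωB97M-V/def2-TZVP//B3LYP-D3(BJ)/def2-SVP in the gas phase. The treatment of the low modes is the next choice, and it leads to a 31.6 kcal/mol barrier above the separated molecules, in free energy (low modes after Grimme, 1 atm) at ωB97M-V/def2-TZVP//B3LYP-D3(BJ)/def2-SVP in the gas phase. With the standard state as the remaining choice, these two appear as a 29.5 kcal/mol barrier above the separated molecules, in free energy (harmonic, 1 M) at ωB97M-V/def2-TZVP//B3LYP-D3(BJ)/def2-SVP in the gas phase and a 29.8 kcal/mol barrier above the separated molecules, in free energy (low modes after Grimme, 1 M) at ωB97M-V/def2-TZVP//B3LYP-D3(BJ)/def2-SVP in the gas phase.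

From where is the barrier counted? The separated molecules are one zero, and the complex that they form is the other. The second zero gives a 17.4 kcal/mol barrier above the complex of the two partners, in electronic energy at ωB97M-V/def2-TZVP//B3LYP-D3(BJ)/def2-SVP in the gas phase. Its free-energy counterpart is a 21.7 kcal/mol barrier above the complex of the two partners, in free energy (harmonic, 1 atm) at ωB97M-V/def2-TZVP//B3LYP-D3(BJ)/def2-SVP in the gas phase.

How far apart do the two zeros lie? Counted from the complex of the two partners the barrier in electronic energy at B3LYP-D3(BJ)/def2-SVP in the gas phase is 6.1 kcal/mol higher than counted from the separated molecules. Keep basis-set superposition in mind: with a double-zeta basis, partners that sit close use each other's basis functions, so the complex and the saddle point both come out a few kcal/mol too low relative to the separated molecules.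

Where does the step lead? The step shows a reaction energy of -34.8 kcal/mol between the minima at the two ends of the path, in electronic energy at ωB97M-V/def2-TZVP//B3LYP-D3(BJ)/def2-SVP in the gas phase. The same path shows a reaction energy of -29.6 kcal/mol between the minima at the two ends of the path, in electronic energy at B3LYP-D3(BJ)/def2-SVP in the gas phase.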